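`c1ccc([CH:4]=[N+:6]=[N-:9])cc1.COC[C:5]#[CH:2]>>COC[C:5]1=[CH:2][N:9]=[N:6][C@H:4]1c1ccccc1`

`CC[CH:4]=[N+:6]=[N-:9].COC[C:5]#[CH:2]>>CC[C@H:4]1[N:6]=[N:9][CH:2]=[C:5]1COC`

Taken from left to right as drawn, each of the two reactions is a 1,3-dipolar cycloaddition of a diazo compound to an alkyne.

One group differs between the two: the phenyl member has a phenyl ring where the ethyl member has an ethyl group. The left-hand side of each reaction holds two molecules. One is the diazo compound, in which C4 is double-bonded to N6 and N6 is double-bonded to N9, with a positive charge on N6 and a negative charge on N9. The other is the alkyne, shared by both members, with its triple bond between C5 and C2; C5 carries the methoxymethyl group and C2 carries a hydrogen. The right-hand side holds one molecule, a five-membered ring that runs C4, C5, C2, N9, N6 and back to C4. In both members, C4-C5 and N9-C2 are the new bonds that close this ring. C4-N6 drops to a single bond, C5-C2 drops to a double bond, and the charges on N6 and N9 are gone. The varied group sits directly on C4 on each side: on the diazo carbon at the left, and on the ring carbon between N6 and C5 at the right. It is therefore attached to an atom whose bonds change.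

Two reaction energies within 1.0 kcal/mol of each other are too close to call; otherwise the more negative one is named as the lower; right-hand side less left-hand side, taken between the separate, relaxed molecules of the two sides: that is either member's reaction energy; structures are not part of the comparison: reactants and products are those optimised at B3LYP-D3(BJ)/def2-SVP for both levels; the reaction energies compared are electronic ones, for the gas phase.

The phenyl member has a reaction energy of -52.2 kcal/mol at B3LYP-D3(BJ)/def2-SVP, the ethyl member one of -58.5 kcal/mol; the ethyl member's reaction energy is the lower of the two, by 6.3 kcal/mol.

The reaction energies at B3LYP-D3(BJ)/def2-TZVP are -46.0 kcal/mol (the phenyl member) and -52.6 kcal/mol (the ethyl member), so that the ethyl member lies 6.6 kcal/mol lower.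

On paper, the ethyl member's reaction forwards and the phenyl member's backwards add up to an exchange, whose energy is the ethyl member's reaction energy less the phenyl member's.

Between B3LYP-D3(BJ)/def2-SVP and B3LYP-D3(BJ)/def2-TZVP the shifts in reaction energy are +6.2 kcal/mol for the phenyl member, +5.9 kcal/mol for the ethyl member; the difference was -6.3 kcal/mol and becomes -6.6 kcal/mol: a change of 0.3 kcal/mol.

For this class the count runs over 566 pairs, which draw on 491 reactions: a pair's difference changes by a median of 0.6 kcal/mol, against 5.3 kcal/mol for a reaction energy alone, both as sizes; in eight pairs out of ten the change is 1.2 kcal/mol or less; of 448 pairs with a lower member at B3LYP-D3(BJ)/def2-SVP, that member is still the lower at B3LYP-D3(BJ)/def2-TZVP in 390, the other one in 3, and the call is too close in 55; this pair was itself counted for the class.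

Given a further pair from this class, the difference at B3LYP-D3(BJ)/def2-SVP serves as the estimate at B3LYP-D3(BJ)/def2-TZVP, to within 1.2 kcal/mol eight times out of ten; in 390 of the 448 ranked pairs the lower member stays the same; for a single reaction energy the median shift is 5.3 kcal/mol: at least twice a difference's 0.6 kcal/mol; agreement between the two settings is counted; the accuracy of either level is a separate matter.

This pair's own difference changes by 0.3 kcal/mol between the two settings, within the rule's 1.2 kcal/mol; at B3LYP-D3(BJ)/def2-SVP as at B3LYP-D3(BJ)/def2-TZVP, the lower reaction energy belongs to the ethyl member.

How often such an estimate holds was counted on some computed cases of the class; for further cases it may hold less often.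

With the geometries unchanged, a better level, ωB97M-V/def2-TZVP, gives reaction energies of -54.6 kcal/mol for the phenyl member and -60.3 kcal/mol for the ethyl member.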